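Problem. An epoxide that bears a methyl group and an imine side chain meets methanimine: `[H]/N=C/[C:1]1([CH3:5])O[CH2:6]1.[NH:3]=[CH2:9]>>[H]/N=C/[C:1](O[CH2:6][CH2:9][NH2:3])=[CH2:5]`. How high is the barrier, and which of the two new bonds, N3-H5 or C6-C9, is further along at the transition state? For the convention, energies are given in electronic energy at B3LYP-D3/TZVP in the gas phase, unless something else is named, and a barrier is counted from the separate reactants, each as the data set optimised it on its own. The energies are the RGD1 data set's own, at B3LYP-D3/TZVP; the set assigned the saddle point to this reaction with a trained classifier and reports no path followed from it at a DFT level; bond orders and charges are ours, at B3LYP-D3(BJ)/def2-SVP on the data set's geometries.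

Solution. What has to be known before any number is asked for? The bonds that change, read off the drawn structures. In the reactant `[H]/N=C/[C:1]1([CH3:5])O[CH2:6]1`, C1 sits in a three-membered ring with the oxygen and C6, and it carries the methyl carbon C5 with H5 on it. In the product `[H]/N=C/[C:1](O[CH2:6][CH2:9][NH2:3])=[CH2:5]`, the oxygen still holds both C1 and C6, but the ring is open. C6-C1 breaks. C6-C9 forms, which ties the ring methylene to the carbon of methanimine. C5-H5 breaks and N3-H5 forms, so the hydrogen of the methyl group is found on nitrogen. C1-C5 rises to a double bond, and C9-N3 drops to a single bond.

What kind of transition state does that imply? Counting round the changing bonds gives C1, C5, H5, N3, C9 and C6, a ring of six atoms, and the saddle point has this shape.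

How high does such a saddle point lie? The calculation gives a barrier of 58.7 kcal/mol in electronic energy at B3LYP-D3/TZVP in the gas phase (above the separate reactants, each as the data set optimised it on its own). What does the product side look like in energy? The calculation gives a reaction energy of -30.1 kcal/mol in electronic energy at B3LYP-D3/TZVP in the gas phase (between the molecules of the two sides, each as the data set optimised it on its own). For the way back it gives an 88.7 kcal/mol reverse barrier in electronic energy at B3LYP-D3/TZVP in the gas phase (above the product as the data set optimised it on its own).

How far has each bond come at the saddle point? That needs a yardstick: charges are IAO charges and bond orders are Wiberg bond orders in the IAO basis, at B3LYP-D3(BJ)/def2-SVP on the data set's geometries. The distances are the plainest evidence, and the saddle point shows 2.30 Å for C6-C9 and 1.15 Å for N3-H5 and 1.77 Å for C6-C1 and 1.60 Å for C5-H5 at the transition state. What do the bond orders say of the hydrogen? On the two bonds that hold it: C5-H5 has made 72% of its change in bond order, and N3-H5 has made 68% of its change in bond order. The calculation's verdict on this pair is that C5-H5 and N3-H5 are about equally far along at the transition state. And the carbon skeleton? On the new bond and the ring bond: C6-C9 has made 35% of its change in bond order at the transition state, and C6-C1 has made 45% of its change in bond order.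

Which of the two new bonds has come further, then? For this pair the calculation finds that the bond order of C6-C9 at the transition state, 0.35, is smaller than that of N3-H5, 0.63. Where does the saddle point stand as a whole? By the bond orders, on average the four forming and breaking bonds stand at 55% of their change in bond order at the transition state, and the saddle point is central.

Answer: a barrier of 58.7 kcal/mol in electronic energy at B3LYP-D3/TZVP in the gas phase (above the separate reactants, each as the data set optimised it on its own); N3-H5 further along than C6-C9 at the transition state.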